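A: The forecaster's first thought was that a secondary acetate should react here under heat alone.

B: Show me the structures.

A: The step as drawn: `O(c1ccc2[nH]c(cc2c1F)C)c1ncnn2c1c(c(OC[C@@H:7]([CH2:5]OC)[O:1][C:4](=[O:8])C)c2)C>>C(Oc1cn2ncnc(Oc3ccc4c(cc(C)[nH]4)c3F)c2c1C)/[CH:7]=[CH:5]/OC.[OH:8][C:4](C)=[O:1]`

As drawn, the step is a loss of acetic acid from an acetate.

B: Read me the drawn changes.

A: In the reactant C7 carries the acetate oxygen O1, and C5 carries the methoxy group. In the products C5 and C7 share a double bond, and the former H5 sits on O8 in acetic acid. So O8-H5 forms, while C7-O1 and C5-H5 break. C4-O8 drops to a single bond, and O1-C4 turns into a double bond.

B: How did the forecaster picture the transition state?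

A: It pictured O8 reaching back to take H5 from C5. It reasoned that the carbon-oxygen stretch would outrun the hydrogen transfer. The forecaster concluded that C7 would carry cationic character. It expected C7-O1 to be far stretched. The forecaster judged that H5 would sit nearer O8 than C5 because the oxygen-hydrogen bond would be the stronger.

B: What should the barrier be, then?

A: The forecaster reasoned that a secondary centre at C7 would help. It argued that the oxygen-bearing carbons on each side of C7 should disfavour positive charge and raise the barrier. It expected the methoxy group on C5 to give some relief. The forecaster judged that these effects would nearly cancel, with a small net penalty. It reasoned that an electronic energy should stand above an enthalpy of activation because the zero-point loss of the stretching carbon-hydrogen mode would be left out.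

B: Now the calculation. What stands behind its numbers?

A: The source of the energies and coordinates is OrbMol v2, a neural network potential. The potential was fitted to ωB97M-V/def2-TZVPD. A small network taught on like steps at the potential's target DFT level adjusted the electronic energies and left the geometries unchanged. Gas-phase electronic energy is meant, counted from the minimum on the reactant side.

B: How high is the step?

A: The calculation arrives at a barrier that comes to 47.7 kcal/mol. The blind forecast of 50.0 kcal/mol for the barrier came out 2.3 kcal/mol too high. One initial conformer underlies the barrier.

B: And the balance of the step as a whole?

A: For that there is an energy change of 3.2 kcal/mol, between the path's two minima, where the products stay together as one complex.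

B: Where does H5 sit?

A: On the carbon side the optimised structures have C5-H5 of length 1.09 Å in the path's first minimum and C5-H5 at 1.29 Å at the saddle. On the oxygen side they have O8-H5 at 0.98 Å at the path's product end and O8-H5 at 1.35 Å in the transition structure. So the guess that H5 would sit nearer O8 than C5 did not hold. The guess of 1.27 Å for O8-H5 turned out 0.08 Å too short.

B: What do the bond orders add?

A: GFN2-xTB provided the bond orders, of Wiberg's kind. The two bonds to H5 have a bond order of 0.33 for O8-H5 in the transition structure and a bond order of 0.47 for C5-H5. Around C4 and the new double bond stand a bond order of 1.41 for C4-O8, a bond order of 1.49 for O1-C4 and a bond order of 1.36 for C5-C7.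

B: And the bond to the acetate oxygen?

A: Its computed value is a bond order of 0.27 for C7-O1. As for its length, the structures have a C7-O1 separation of 1.44 Å at the start of the path and C7-O1 at 2.06 Å at the transition state. The guess of 2.25 Å for C7-O1 turned out 0.19 Å too long. The electronic energies contain no zero-point energy, while a hydrogen moves in this step.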